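`[CH:5]#[N+:4][O-:7].C[C:2](C)=[CH2:1]>>C[C:2]1(C)[CH:5]=[N:4][O:7][CH2:1]1`

`C1CC1[C:5]#[N+:4][O-:7].C[C:2](C)=[CH2:1]>>C[C:2]1(C)[C:5](C2CC2)=[N:4][O:7][CH2:1]1`

As drawn, from left to right, either reaction is a 1,3-dipolar cycloaddition of a nitrile oxide to an alkene.

The two structures differ at one position: C5 of the nitrile oxide carries a hydrogen atom in the hydrogen member and a cyclopropyl group, a ring of three carbon atoms joined through one of them, in the cyclopropyl member. In each nitrile oxide, C5 is triple-bonded to N4, which bears a positive formal charge, and N4 is singly bonded to O7, which bears a negative one. The partner in both members is isobutene: a methylene end, C1, is double-bonded to C2, and C2 carries two methyl groups. Two bonds form, C5-C2 and O7-C1, and no bond is drawn as breaking. C5-N4 drops to a double bond, and C2-C1 drops to a single bond. The changed group stands directly on C5, an atom that gains a bond. Each product is an isoxazoline, a neutral ring of five atoms running C2, C5, N4, O7, C1, with its double bond between C5 and N4. In that ring, C2 holds the two methyl groups, C1 is a methylene group, and C5 keeps its hydrogen atom or cyclopropyl group.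

No structure is optimised anew for either level: the geometries are those of B3LYP-D3(BJ)/def2-SVP; gaps of 1.0 kcal/mol or less are left uncalled; the barriers are given in electronic energy, in the gas phase; a barrier means, for both members, the height above the separated molecules.

At M06-2X/def2-TZVP, the hydrogen member has a barrier of 20.9 kcal/mol and the cyclopropyl member one of 20.5 kcal/mol: the two lie 0.4 kcal/mol apart, too close to call.

The hydrogen member comes to a barrier of 18.6 kcal/mol at ωB97M-V/def2-TZVP, the cyclopropyl member to one of 17.4 kcal/mol, a gap of 1.2 kcal/mol with the cyclopropyl member as the lower.

The change from M06-2X/def2-TZVP to ωB97M-V/def2-TZVP moves the hydrogen member's barrier by -2.3 kcal/mol and the cyclopropyl member's by -3.1 kcal/mol; taken as the cyclopropyl member's barrier less the hydrogen member's, the gap is -0.4 kcal/mol at M06-2X/def2-TZVP and -1.2 kcal/mol at ωB97M-V/def2-TZVP, a move of 0.8 kcal/mol.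

Over 865 counted pairs, made of 961 reactions of this class, a single barrier moves by a median of 3.1 kcal/mol, the gap of a pair by a median of 0.2 kcal/mol, signs left aside; eight of ten gaps stay within 0.6 kcal/mol; the order that is called at M06-2X/def2-TZVP, in 479 pairs, stands at ωB97M-V/def2-TZVP in 462, is turned round in none and is too close to call in 17; this pair is one of those counted.

For a further pair of this class, take the gap at M06-2X/def2-TZVP as the estimate of the gap at ωB97M-V/def2-TZVP, usually to within 0.6 kcal/mol; a barrier by itself moves by 3.1 kcal/mol in the median, at least twice as far as a gap (0.2 kcal/mol); the 0.6 kcal/mol comes from the spread of the gaps' moves and says nothing of the error of either level.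

For this pair the gap's move is 0.8 kcal/mol: beyond the 0.6 kcal/mol that covers eight cases of ten; too close to call at M06-2X/def2-TZVP, the pair's order is called at ωB97M-V/def2-TZVP: the cyclopropyl member has the lower barrier.

How often such an estimate holds was counted on some computed cases of the class; for further cases it may hold less often.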